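`CN(C)C(=O)[CH:8]=[N+:9]=[N-:7].C[C:5]1=[CH:3]C1`

At the saddle point the reacting atoms C8, N9, N7, C3 and C5 form a ring of five atoms, and the amide carbonyl group there is s-trans to the reacting C8-N9 double bond. Three of these atoms come from `CN(C)C(=O)[CH:8]=[N+:9]=[N-:7]`, in which C8 carries the dimethylamide carbonyl group and a hydrogen, N9 bears the formal positive charge and the terminal N7 the negative one. The other two come from `C[C:5]1=[CH:3]C1`, a three-membered carbocycle whose double bond joins the methyl-bearing C5 to C3. The whole step is `CN(C)C(=O)[CH:8]=[N+:9]=[N-:7].C[C:5]1=[CH:3]C1>>CN(C)C(=O)[C@H:8]1[N:9]=[N:7][C@@H:3]2C[C@:5]12C`. Two bonds form: C8-C5 is a new bond between the two carbon ends, and N7-C3 closes between the terminal nitrogen and the unsubstituted alkene carbon. In the same step C8-N9 drops to a single bond and C5-C3 drops to a single bond. The product `CN(C)C(=O)[C@H:8]1[N:9]=[N:7][C@@H:3]2C[C@:5]12C` is drawn without formal charges, and its new heterocycle shares the C5-C3 edge with the carbocycle that was already there.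

The saddle point and the minima on both sides were optimised at B3LYP-D3(BJ)/def2-SVP; every other level enters as a single point on those structures. How high is the climb from the two separate molecules, and what does the closing of the two bonds give back? As a convention, what follows is electronic energy at B3LYP-D3(BJ)/def2-SVP in the gas phase wherever nothing else is named, with each barrier counted from the separated molecules. The optimisation level yields a barrier of 10.7 kcal/mol in electronic energy above the separated molecules at B3LYP-D3(BJ)/def2-SVP in the gas phase. The step as a whole has a -51.0 kcal/mol reaction energy in electronic energy between the separate, relaxed molecules of the two sides at B3LYP-D3(BJ)/def2-SVP in the gas phase.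

What do the other levels make of the same step? The level nearest in name comes next, and it yields a barrier of 20.6 kcal/mol in electronic energy above the separated molecules at B3LYP/def2-SVP//B3LYP-D3(BJ)/def2-SVP in the gas phase. Set against the geometry's own level, going from B3LYP-D3(BJ)/def2-SVP to B3LYP/def2-SVP//B3LYP-D3(BJ)/def2-SVP, in electronic energy in the gas phase, raises the barrier, counted from the separated molecules, by 9.9 kcal/mol. The reaction energy at this level is a -43.1 kcal/mol reaction energy in electronic energy between the separate, relaxed molecules of the two sides at B3LYP/def2-SVP//B3LYP-D3(BJ)/def2-SVP in the gas phase.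

Three further levels share one name and differ in basis set. With the first of them the single points give a barrier of 12.7 kcal/mol in electronic energy above the separated molecules at M06-2X/6-31G(d)//B3LYP-D3(BJ)/def2-SVP in the gas phase, beside a -58.3 kcal/mol reaction energy in electronic energy between the separate, relaxed molecules of the two sides at M06-2X/6-31G(d)//B3LYP-D3(BJ)/def2-SVP in the gas phase. As for the shift, going from B3LYP-D3(BJ)/def2-SVP to M06-2X/6-31G(d)//B3LYP-D3(BJ)/def2-SVP, in electronic energy in the gas phase, raises the barrier, counted from the separated molecules, by 2.0 kcal/mol. The second basis set leads to a barrier of 14.3 kcal/mol in electronic energy above the separated molecules at M06-2X/6-311+G(d,p)//B3LYP-D3(BJ)/def2-SVP in the gas phase, beside a -53.9 kcal/mol reaction energy in electronic energy between the separate, relaxed molecules of the two sides at M06-2X/6-311+G(d,p)//B3LYP-D3(BJ)/def2-SVP in the gas phase. Here going from B3LYP-D3(BJ)/def2-SVP to M06-2X/6-311+G(d,p)//B3LYP-D3(BJ)/def2-SVP, in electronic energy in the gas phase, raises the barrier, counted from the separated molecules, by 3.6 kcal/mol. The third has a barrier of 16.7 kcal/mol in electronic energy above the separated molecules at M06-2X/def2-TZVP//B3LYP-D3(BJ)/def2-SVP in the gas phase, with a -50.5 kcal/mol reaction energy in electronic energy between the separate, relaxed molecules of the two sides at M06-2X/def2-TZVP//B3LYP-D3(BJ)/def2-SVP in the gas phase. For this level, going from B3LYP-D3(BJ)/def2-SVP to M06-2X/def2-TZVP//B3LYP-D3(BJ)/def2-SVP, in electronic energy in the gas phase, raises the barrier, counted from the separated molecules, by 6.0 kcal/mol.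

One level remains, and its single points return a barrier of 15.6 kcal/mol in electronic energy above the separated molecules at ωB97M-V/def2-TZVP//B3LYP-D3(BJ)/def2-SVP in the gas phase, with a -55.6 kcal/mol reaction energy in electronic energy between the separate, relaxed molecules of the two sides at ωB97M-V/def2-TZVP//B3LYP-D3(BJ)/def2-SVP in the gas phase. Against the level of the geometry, going from B3LYP-D3(BJ)/def2-SVP to ωB97M-V/def2-TZVP//B3LYP-D3(BJ)/def2-SVP, in electronic energy in the gas phase, raises the barrier, counted from the separated molecules, by 4.8 kcal/mol.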